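`O=C(C(F)(F)F)[C@@H:3]1[CH2:1][C@@H:11]2[CH:7]=[CH:10][C@H:6]1[CH:5]=[CH:2]2>>O=C(C(F)(F)F)[CH:3]=[CH2:1].[cH:11]1[cH:7][cH:10][cH:6][cH:5][cH:2]1`

`N#Cc1ccc([C@@H:3]2[CH2:1][C@H:11]3[CH:7]=[CH:10][C@@H:6]2[CH:5]=[CH:2]3)cc1>>N#Cc1ccc([CH:3]=[CH2:1])cc1.[cH:11]1[cH:7][cH:10][cH:6][cH:5][cH:2]1`

The two reactions drawn here belong to one class: read from left to right, each is a retro-Diels-Alder loss of an alkene from a bicyclooctadiene to an arene.

One change between the two structures: the group on C3, a trifluoroacetyl group in the trifluoroacetyl member and a 4-cyanophenyl group in the 4-cyanophenyl member. The rest of the reactant is the same skeleton in both. C11 and C6 are the bridgeheads, and three bridges run between them. Two of these carry a drawn double bond, C7-C10 and C5-C2. The third is saturated: C1 is a methylene joined to C11, and C3 is a ring carbon with one hydrogen, joined to C1 and C6 and carrying the changed group.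

Both reactions break C11-C1 and C6-C3, and no new bond joins atoms that were apart in the reactant. C3-C1 rises to a double bond. The two unsaturated bridges and the bridgeheads end up as benzene, the same product in both reactions.

The changed group sits directly on C3, an atom of the breaking bond C6-C3. In the trifluoroacetyl member, C3 carries a carbonyl carbon that holds the oxygen and a trifluoromethyl group. In the 4-cyanophenyl member, C3 carries a benzene ring, with the cyano group opposite that point of attachment. The second product of each reaction is the alkene on C3 and C1: C1 is a methylene end, and C3 keeps its group.

A barrier means, for both members, the height above the reactant at its lowest located minimum; at 1.0 kcal/mol or less a gap counts as too close to call; the numbers compared are barriers at B3LYP-D3(BJ)/def2-SVP in the gas phase; each structure is optimised at B3LYP-D3(BJ)/def2-SVP, and the harmonic frequencies are computed on it at the same level; the free energies are for 298.15 K, each molecule taken as an ideal gas at 1 atm.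

In electronic energy, the trifluoroacetyl member has a barrier of 18.2 kcal/mol and the 4-cyanophenyl member one of 22.6 kcal/mol: the two lie 4.4 kcal/mol apart, and the trifluoroacetyl member has the lower barrier.

In free energy the calculation gives 16.0 kcal/mol for the trifluoroacetyl member and 19.8 kcal/mol for the 4-cyanophenyl member, a gap of 3.8 kcal/mol with the trifluoroacetyl member as the lower.

The barriers move by -2.2 kcal/mol for the trifluoroacetyl member and by -2.8 kcal/mol for the 4-cyanophenyl member between electronic energy and free energy; with its sign, as the 4-cyanophenyl member's barrier less the trifluoroacetyl member's, the gap reads +4.4 kcal/mol and then +3.8 kcal/mol: a move of 0.6 kcal/mol.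

Across 130 counted pairs of 110 reactions in this class, a barrier's move has a median size of 2.9 kcal/mol, a gap's move one of 0.2 kcal/mol, and eight of ten gaps move by no more than 0.6 kcal/mol; 61 of the pairs have a gap that is called in electronic energy: in free energy the order is kept in 60 of these, turned round in none and too close to call in 1; this pair is one of those counted.

With a further pair of the class in view, the gap in electronic energy stands for the gap in free energy, give or take 0.6 kcal/mol in eight cases of ten; the barriers themselves move at least twice as far: 2.9 kcal/mol in the median against 0.2 kcal/mol; the 0.6 kcal/mol comes from the spread of the gaps' moves and says nothing of the error of the harmonic treatment.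

Here the gap moves by 0.6 kcal/mol, which is within the allowance of 0.6 kcal/mol; the trifluoroacetyl member has the lower barrier in electronic energy and in free energy alike: the order holds.

How often such an estimate holds was counted on some computed cases of the class; for further cases it may hold less often.

The electronic barriers are better taken from ωB97M-V/def2-TZVP, which on the same geometries gives 26.8 kcal/mol for the trifluoroacetyl member and 31.3 kcal/mol for the 4-cyanophenyl member.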